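Let us begin with what is drawn on the board: `c1(C)nc(C)cc(c1)O[C@H]1C[C@@]2(CN(CC2)Cc2sc(nc2)NC(=O)C)[CH2:8]1.O=C1c2ccccc2C([N:3]1[O:4])=O>>N1(Cc2cnc(s2)NC(=O)C)CC[C@]2(C[C@@H]([CH:8]2)Oc2cc(C)nc(c2)C)C1.C1(c2c(cccc2)C(=O)[N:3]1[OH:4])=O`. On the left, the substrate carries a four-membered carbon ring joined through a spiro carbon to a five-membered ring that holds a nitrogen. C8 is a methylene of the four-membered ring, bonded to the spiro carbon and to the carbon that bears the aryloxy group, and H8 is one of its two hydrogens. The partner is the phthalimide oxyl, with O4 bonded to N3. Comparing the two sides of the arrow, we see that C8-H8 breaks and H8-O4 forms.

As drawn, the step is a hydrogen atom transfer to the phthalimide N-oxyl radical.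

Before we look at any energy, let us retell a blind forecast for this step. The forecaster was shown the structures, the changing bonds, the method and what was asked, and no number. The forecaster reasoned that this electrophilic radical would make a fairly weak H8-O4 bond. The forecaster thought the C8-H8 bond stronger than that of an ordinary secondary alkane, since a four-membered ring should resist the flattening needed at a radical centre. It reasoned that no lone pair or pi system would directly stabilise the radical at C8. The forecaster judged that the ether oxygen on the neighbouring carbon would withdraw electron density and slightly disfavour a polarised transition state. The forecaster concluded that the transition state should be late, with H8 closer to O4 than to C8. The forecaster argued that the binding of the two partners would add to the apparent height, and it expected this unactivated methylene to give up H8 with notable difficulty.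

Now we turn to the calculation.

Both energies and geometries rest on OrbMol v2, a neural network potential. The potential mimics ωB97M-V/def2-TZVPD. Every electronic energy carries a correction from a small network trained on similar steps at the potential's target DFT level.

Throughout, counting starts at the complex of both partners, with gas-phase electronic energy.

How high does the step stand? We arrive at an activation barrier of 25.4 kcal/mol. The blind forecast of 20.5 kcal/mol for the barrier came out 4.9 kcal/mol too low. Next to it on the board we write a reaction energy that comes to 17.5 kcal/mol from one end of the path to the other, where the products stay together as one complex. The start is one located arrangement of the partners, in one conformer, which need not be the lowest.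

Now for the geometry, beginning at the radical oxygen. The board now carries N3-O4 measuring 1.25 Å at the path's start, N3-O4 measuring 1.33 Å in the transition state and N3-O4 measuring 1.36 Å at the end of the path.

Then we take the bond that breaks. On the left of the board we have C8-H8 at 1.09 Å at the start of the path. Beside it we write C8-H8 measuring 1.36 Å in the transition state. The forecast of 1.33 Å for C8-H8 ended up 0.03 Å too short.

That leaves the bond that forms. Over on the right we have an H8-O4 separation of 0.98 Å at the product end, and in the middle of the board we have an H8-O4 separation of 1.18 Å at the saddle point. The forecast of 1.19 Å for H8-O4 was 0.01 Å too long. The electronic energies contain no zero-point energy, and a hydrogen moves in this step.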